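The bond to be made in `Br/[C:8]([CH3:7])=[CH:3]/[CH:4]=[O:2]>>Br[C:8](=[CH2:7])/[CH:3]=[CH:4]\[OH:2]` is H7-O2, and the bond to be broken is H7-C7. As drawn, from left to right, this step is a [1,5] sigmatropic shift of hydrogen from a methyl group, cis to the carbonyl group, to the oxygen of an enone or enal, giving a dienol. The reactant is an open-chain aldehyde: C4 carries one hydrogen and a double bond to O2, and it is joined to C3, which has one hydrogen and a double bond to C8. C8 bears a bromine atom and the methyl carbon C7. H7 is one of the three hydrogens on C7, and it passes from C7 to O2. C7-C8 rises to a double bond, and C8-C3 drops to a single bond. C3-C4 rises to a double bond, and C4-O2 drops to a single bond. In the product, C7 is a methylene end, O2 is a hydroxyl oxygen on C4, and C8 and O2 stand cis across C3-C4. A solvent model enters by single points alone, on the geometries optimised in the gas phase; every barrier is taken from the reactant at its lowest located minimum; the barriers told here are electronic energies, all at B3LYP-D3(BJ)/def2-SVP. For this step a barrier of 27.1 kcal/mol in the gas phase stands beside one of 27.8 kcal/mol in a conductor-like polarizable continuum model of acetonitrile; that makes a shift of +0.7 kcal/mol. Taking the 169 counted steps of the class together, the median shift of the barrier is +1.1 kcal/mol; eight of ten lie between +0.7 kcal/mol and +1.5 kcal/mol; this step is one of the counted; it lies at the lower edge of that span. Turning to a further step of this class, the barrier in the gas phase plus 1.1 kcal/mol serves as the estimate of the one in the conductor-like model of acetonitrile; the margin on that is 0.4 kcal/mol, the farthest that the span runs from its median; what the margin covers is the shift's spread among the counted steps, not a model's error. This step's barrier by the rule is 27.1 kcal/mol plus 1.1 kcal/mol, which is 28.2 kcal/mol, and the calculation in the conductor-like model of acetonitrile has 27.8 kcal/mol, so that 0.4 kcal/mol lies between the two, inside the margin; had nothing been added, 0.7 kcal/mol would lie between the two.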